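`Cl[C:5]1=[CH:1]C[CH:4]=[CH:2]1.CCC[CH:3]=[O:7]`

Two bonds have to be made, C4-C3 and C1-O7, in `Cl[C:5]1=[CH:1]C[CH:4]=[CH:2]1.CCC[CH:3]=[O:7]>>CCC[C@@H:3]1[C@@H:4]2C[C@@H:1]([C:5](Cl)=[CH:2]2)[O:7]1`. I read more off the drawing. C3-O7 drops to a single bond. C5-C1 drops to a single bond, and so does C4-C2. C2-C5 rises to a double bond.

Now the partners. The diene `Cl[C:5]1=[CH:1]C[CH:4]=[CH:2]1` is a ring of five carbons. It carries chlorine on C5, and a methylene carbon links C1 and C4. The partner `CCC[CH:3]=[O:7]` carries its propyl group on C3, and O7 is its oxygen. In the product `CCC[C@H:3]1[O:7][C@H:1]2C[C@@H:4]1[CH:2]=[C:5]2Cl` that ring of five carbons is still there, and a bridge runs from C4 through C3 and O7 to C1. As drawn, from left to right, this step is a hetero-Diels-Alder reaction of a diene with a heterodienophile.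

At the saddle point the reacting atoms form a ring of six atoms: C4, C3, O7, C1, C5 and C2. This saddle point is the exo one. I take its geometry from B3LYP-D3(BJ)/def2-SVP, and the minima on both sides come from that same level. Every other level here is a single point on those structures.

Three questions are open. What does going from the geometry's own level to each of the others do to the barrier? How high is the barrier at each level? What is the reaction energy at each level?

I settle the convention now. Energies are given in electronic energy at B3LYP-D3(BJ)/def2-SVP in the gas phase and a barrier is counted from the separated molecules, unless something else is named.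

I take the shifts one level at a time. I begin with B3LYP/6-31G(d). Set against B3LYP-D3(BJ)/def2-SVP, B3LYP/6-31G(d)//B3LYP-D3(BJ)/def2-SVP raises the barrier, counted from the separated molecules, by 6.1 kcal/mol; both barriers are in electronic energy in the gas phase. I go back to the basis set of the geometry's own level and take another functional. Set against B3LYP-D3(BJ)/def2-SVP, PBE0-D3(BJ)/def2-SVP//B3LYP-D3(BJ)/def2-SVP lowers the barrier, counted from the separated molecules, by 2.7 kcal/mol; both barriers are in electronic energy in the gas phase. I stay on that basis set and take a third functional. Set against B3LYP-D3(BJ)/def2-SVP, ωB97X-D/def2-SVP//B3LYP-D3(BJ)/def2-SVP raises the barrier, counted from the separated molecules, by 2.9 kcal/mol; both barriers are in electronic energy in the gas phase. I keep this functional and move to a new basis set. Set against B3LYP-D3(BJ)/def2-SVP, ωB97X-D/def2-TZVP//B3LYP-D3(BJ)/def2-SVP raises the barrier, counted from the separated molecules, by 6.0 kcal/mol; both barriers are in electronic energy in the gas phase. On that basis set I take the last functional. Set against B3LYP-D3(BJ)/def2-SVP, ωB97M-V/def2-TZVP//B3LYP-D3(BJ)/def2-SVP raises the barrier, counted from the separated molecules, by 3.7 kcal/mol; both barriers are in electronic energy in the gas phase.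

With the shifts in hand, I turn to the barriers themselves, in the same order. I start at the geometry's own level, which shows a barrier of 20.5 kcal/mol at B3LYP-D3(BJ)/def2-SVP in the gas phase, in electronic energy, above the separated molecules. Then comes a barrier of 26.6 kcal/mol at B3LYP/6-31G(d)//B3LYP-D3(BJ)/def2-SVP in the gas phase, in electronic energy, above the separated molecules. Next I write down a barrier of 17.8 kcal/mol at PBE0-D3(BJ)/def2-SVP//B3LYP-D3(BJ)/def2-SVP in the gas phase, in electronic energy, above the separated molecules. The third functional brings a barrier of 23.4 kcal/mol at ωB97X-D/def2-SVP//B3LYP-D3(BJ)/def2-SVP in the gas phase, in electronic energy, above the separated molecules. On the new basis set I have a barrier of 26.5 kcal/mol at ωB97X-D/def2-TZVP//B3LYP-D3(BJ)/def2-SVP in the gas phase, in electronic energy, above the separated molecules. The last functional gives a barrier of 24.2 kcal/mol at ωB97M-V/def2-TZVP//B3LYP-D3(BJ)/def2-SVP in the gas phase, in electronic energy, above the separated molecules.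

One question remains, and I walk the same order again for the two ends of the step. The geometry's own level shows a reaction energy of -8.6 kcal/mol at B3LYP-D3(BJ)/def2-SVP in the gas phase, in electronic energy, between the separate, relaxed molecules of the two sides. Then comes a reaction energy of -3.1 kcal/mol at B3LYP/6-31G(d)//B3LYP-D3(BJ)/def2-SVP in the gas phase, in electronic energy, between the separate, relaxed molecules of the two sides. Next I write down a reaction energy of -16.9 kcal/mol at PBE0-D3(BJ)/def2-SVP//B3LYP-D3(BJ)/def2-SVP in the gas phase, in electronic energy, between the separate, relaxed molecules of the two sides. The third functional brings a reaction energy of -13.2 kcal/mol at ωB97X-D/def2-SVP//B3LYP-D3(BJ)/def2-SVP in the gas phase, in electronic energy, between the separate, relaxed molecules of the two sides. On the new basis set I have a reaction energy of -8.2 kcal/mol at ωB97X-D/def2-TZVP//B3LYP-D3(BJ)/def2-SVP in the gas phase, in electronic energy, between the separate, relaxed molecules of the two sides. I finish with a reaction energy of -10.9 kcal/mol at ωB97M-V/def2-TZVP//B3LYP-D3(BJ)/def2-SVP in the gas phase, in electronic energy, between the separate, relaxed molecules of the two sides.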